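Start with what sits on the reacting atoms in the two starting materials. One is chloroketene, `O=[C:2]=[CH:1]Cl`: C1 carries one hydrogen and one chlorine, and its double-bond partner C2 carries the ketene oxygen. The other is dimethoxyacetaldehyde, `COC(OC)[CH:6]=[O:8]`: the aldehyde carbon C6 carries one hydrogen, and its carbon neighbour bears two methoxy groups and a hydrogen of its own, while O8 is the aldehyde oxygen. The product side is a single molecule, `COC(OC)[C@@H:6]1[C@H:1](Cl)[C:2](=O)[O:8]1`. As drawn, from left to right, this step is a [2+2] cycloaddition of a ketene with a carbonyl compound to a beta-lactone.

Two bonds are new on the product side, C1-C6 and C2-O8. Each of them joins a carbon of the ketene to an atom of the aldehyde: C1-C6 is a new carbon-carbon bond, and C2-O8 is a new carbon-oxygen bond. No atom leaves either partner. C1-C2 drops to a single bond, and C6-O8 drops to a single bond. The product ring has four members. In that ring, C2 is bonded to C1 and O8, and C6 is bonded to C1 and O8. C2 is the lactone carbonyl carbon, with its carbonyl oxygen outside the ring. C1 and C6 are both drawn as stereocentres.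

All energies are electronic energies in the gas phase; one set of geometries, optimised at B3LYP-D3(BJ)/def2-SVP, serves both levels; a reaction energy is the difference between the separate, relaxed molecules of the two sides. For this step the calculation gives a reaction energy of -35.0 kcal/mol at B3LYP/def2-SVP and of -40.3 kcal/mol at B3LYP-D3(BJ)/def2-SVP, a shift of -5.3 kcal/mol. Within the class, over 383 counted steps, the median shift is -5.6 kcal/mol and eight of ten fall between -7.2 kcal/mol and -4.3 kcal/mol; this step, one of those counted, lies inside that span. On a further step of the class, the reaction energy at B3LYP-D3(BJ)/def2-SVP is estimated as the one at B3LYP/def2-SVP less 5.6 kcal/mol, with a margin of 1.6 kcal/mol (how far the span above reaches from its median); that margin is on the change of level alone. This step by the rule: -35.0 kcal/mol less 5.6 kcal/mol comes to -40.6 kcal/mol; at B3LYP-D3(BJ)/def2-SVP the calculation gives -40.3 kcal/mol, a gap of 0.3 kcal/mol, inside the margin.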